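Let me start with what both paths share. The same two molecules go in, `O=C(C(F)(F)F)/[CH:4]=[S+:7]/[O-:3]` and `CC(=O)OCC[C:1]#[CH:5]`. I read the sulfine. C4 is double-bonded to S7, S7 is bonded to O3, S7 has a positive formal charge and O3 a negative one. C4 also carries a hydrogen and the trifluoroacetyl group. Now the alkyne. C1 and C5 share the triple bond, C5 carries a hydrogen, and C1 carries a two-carbon chain that ends in an acetate ester. The ends of the unit C4, S7, O3 are C4 and O3. The ends of the triple bond are C1 and C5. Each path joins end to end. Two bonds form, one at C4 and one at O3, and a ring of five atoms closes: C4, S7, O3 and the two alkyne carbons. C4-S7 drops to a single bond. C1-C5 is drawn triple on the left and double on the right. All of that stands in both paths.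

The fork is the pairing of the ends. I commit to two cases. In one, C4 goes to C1 and O3 goes to C5: `O=C(C(F)(F)F)/[CH:4]=[S+:7]/[O-:3].CC(=O)OCC[C:1]#[CH:5]>>CC(=O)OCC[C:1]1=[CH:5][O:3][S:7][C@H:4]1C(=O)C(F)(F)F`. The substituted carbon at carbon path: this sulfine has two forms, and this step starts from the one with the larger group on carbon across from the oxygen; its barrier and reaction energy count from that form alone. In the other, C4 goes to C5 and O3 goes to C1: `O=C(C(F)(F)F)/[CH:4]=[S+:7]/[O-:3].CC(=O)OCC[C:1]#[CH:5]>>CC(=O)OCC[C:1]1=[CH:5][C@@H:4](C(=O)C(F)(F)F)[S:7][O:3]1`. The substituted carbon at oxygen path: this sulfine has two forms, and this step starts from the one with the larger group on carbon across from the oxygen; its barrier and reaction energy count from that form alone. Same atoms, same ring size, different neighbours. C1, with its chain, ends up on C4 in one ring and on O3 in the other.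

I have three questions. How far have the new bonds come at each transition state? How high is each barrier? Where does the charge sit at the two transition states?

Shape comes before any of that. At each transition state the reacting atoms form a ring of five atoms, and both are s-cis: the non-reacting carbonyl group on C4 has its oxygen on the same side of its bond to C4 as the double bond C4-S7. Now the terms for what comes next: the bond orders are of Wiberg's kind, in the IAO basis and the charges are IAO charges, at B3LYP-D3(BJ)/def2-SVP.

I take the substituted carbon at carbon path. Its saddle point has lengths of 2.24 Å for C4-C1 and 2.04 Å for O3-C5 at the transition state of the substituted carbon at carbon path. Which of these two bonds has come further? At the transition state of the substituted carbon at carbon path, C4-C1 and O3-C5 are about equally far along. I note that and move on. Now the substituted carbon at oxygen path. Here the optimised structure has lengths of 2.10 Å for C4-C5 and 2.19 Å for O3-C1 at the transition state of the substituted carbon at oxygen path. Where do the two saddle points stand on their paths? The transition state is early in both paths.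

Now I need energies, and I fix the convention once: unless something else is named, an energy here is an electronic energy at ωB97M-V/def2-TZVP on geometries from B3LYP-D3(BJ)/def2-SVP in the gas phase and a barrier is counted from the separated molecules. In the calculation, going from the substituted carbon at oxygen path to the substituted carbon at carbon path raises the barrier in electronic energy above the separated molecules at ωB97M-V/def2-TZVP//B3LYP-D3(BJ)/def2-SVP in the gas phase by 4.3 kcal/mol, from 19.6 kcal/mol to 23.9 kcal/mol. The substituted carbon at oxygen path is favoured over the substituted carbon at carbon path, of the paths computed. A second pair of barriers stands beside these, and here the barrier in electronic energy above the separated molecules at B3LYP-D3(BJ)/def2-SVP in the gas phase on the substituted carbon at oxygen path, 6.4 kcal/mol, is lower than that on the substituted carbon at carbon path, 10.8 kcal/mol.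

What of the two products? One ring has a reaction energy of -53.9 kcal/mol in electronic energy between the separate, relaxed molecules of the two sides at ωB97M-V/def2-TZVP//B3LYP-D3(BJ)/def2-SVP in the gas phase on the substituted carbon at carbon path. The other ring has a reaction energy of -54.9 kcal/mol in electronic energy between the separate, relaxed molecules of the two sides at ωB97M-V/def2-TZVP//B3LYP-D3(BJ)/def2-SVP in the gas phase on the substituted carbon at oxygen path.

That leaves the charges at the two transition states. I go atom by atom. O3 carries the negative formal charge in the drawing, and it takes a new bond on each path. I begin there. Setting the two saddle points side by side, the charge on O3 at the transition state of the substituted carbon at carbon path, -0.63 e, is more positive than that at the transition state of the substituted carbon at oxygen path, -0.69 e. C4 is the other sulfine atom that takes a new bond. For that carbon, the charge on C4 at the transition state of the substituted carbon at oxygen path, -0.33 e, is more positive than that at the transition state of the substituted carbon at carbon path, -0.36 e. The alkyne carbons come next. One saddle point has C1 with a charge of -0.05 e at the transition state of the substituted carbon at carbon path and C5 with a charge of -0.12 e. The other has C1 with a charge of 0.07 e at the transition state of the substituted carbon at oxygen path and C5 with a charge of -0.23 e. Does the charge on O3 go along with the barrier here? In this pair the lower barrier in electronic energy above the separated molecules at ωB97M-V/def2-TZVP//B3LYP-D3(BJ)/def2-SVP in the gas phase goes with the more negative charge on O3 at the transition state.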